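Start at the reactant end of the path, with the reaction as drawn: `C[C:2]#[N+:5][N-:6]/[C:1](C)=[N:3]/c1ccc(C(F)(F)F)cc1>>C[c:2]1[n:5][n:6][c:1](C)[n:3]1-c1ccc(C(F)(F)F)cc1`. The step drawn here, read from left to right, is a ring closure of an N-imidoyl nitrile imine to a 4H-1,2,4-triazole. Take nothing here on trust, and read the left side atom by atom. C2 carries a methyl group and a triple bond to N5. N5 bears the formal positive charge, and N6, joined to it, the formal negative charge. N6 is bonded to C1 by a single bond. C1 carries the second methyl group and a double bond to N3, and N3 carries the benzene ring with its trifluoromethyl group. That is an open chain of five atoms, C2, N5, N6, C1 and N3, with C2 and N3 at its two ends.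

Now check the right side against it, atom for atom. The product holds a five-membered ring and no formal charges. Both methyl groups stay on their carbons, and the benzene ring stays on N3. C2-N3 is the new bond, and no drawn bond breaks. N6-C1 gains double-bond character, and C1-N3 drops to a single bond. C2-N5, a triple bond in the chain, is a ring bond on the right.

Before any figure, settle what the figures mean. Bond orders are Wiberg bond orders in the IAO basis. Also, barriers are counted from the minimum at the reactant end of the path; unless something else is named they are given in electronic energy, in the gas phase, at B3LYP-D3(BJ)/def2-SVP.

How far does N3 stand from C2 at the opening of the stretch, and at what energy? 1% into the stretch of the path in which the bonds change, the electronic energy at B3LYP-D3(BJ)/def2-SVP in the gas phase stands at 5.1 kcal/mol above the minimum at the reactant end of the path; C2-N3 is 2.59 Å long (bond order 0.11).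

How high is the barrier on this path? The calculation gives a barrier in electronic energy above the minimum at the reactant end of the path at B3LYP-D3(BJ)/def2-SVP in the gas phase that comes to 5.5 kcal/mol. Beside it stands a barrier in electronic energy above the minimum at the reactant end of the path at ωB97M-V/def2-TZVP//B3LYP-D3(BJ)/def2-SVP in the gas phase that comes to 4.4 kcal/mol.

A height leaves the position open. Where does the transition state lie? The transition state lies at 14% of the stretch of the path in which the bonds change. Judged by how far the bond changes have come, the transition state is early. The path runs in one stage.

The new bond remains the one to question. At what point of the stretch is C2-N3 half changed? C2-N3 is half changed at 55% of the stretch of the path in which the bonds change.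

And how do C2 and N3 stand near the close of the stretch? 97% into the stretch of the path in which the bonds change, the electronic energy at B3LYP-D3(BJ)/def2-SVP in the gas phase stands at 30.6 kcal/mol below the minimum at the reactant end of the path; C2-N3 is 1.50 Å long (bond order 1.08). At 97% of that stretch the path is not yet at its end: the energy there lies 18.4 kcal/mol above the minimum at the product end of the path. The step as drawn carries a reaction energy of -49.0 kcal/mol in electronic energy between the minima at the two ends of the path at B3LYP-D3(BJ)/def2-SVP in the gas phase. With the geometries unchanged, a better level, ωB97M-V/def2-TZVP, gives this step a reaction energy of -56.2 kcal/mol.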